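What happens, bond by bond, in the step `c1cc(C[C:2]#[CH:7])co1.C[S:9][OH:8]>>C[S@:9]([C:2](Cc1ccoc1)=[CH2:7])=[O:8]`, and how high is its barrier?

C7-H8 and C2-S9 have to form, and O8-H8 has to break. C7-C2 is drawn as a triple bond on the left and as a double bond in the product, and S9-O8 goes from a single to a double bond. The step drawn here, read from left to right, is a syn addition of a sulfenic acid to an alkyne over five centres, giving the vinyl sulfoxide. Partner A is `[CH:7]#[C:2]Cc1ccoc1`, which bears C2 and C7, and partner B is `C[S:9][OH:8]`, which bears H8, O8 and S9. C2 carries a methylene group, and C7 carries a hydrogen of its own. The methylene group ends in a furan ring. On the other side, S9 carries a methyl group and O8, and O8 carries H8. H8 has to pass from O8 to C7, and S9 has to bond to C2. Two questions stand open. Do the three bonds change in a single stage? Which partner gives electrons to the other?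

The optimised saddle point has C7-H8 at 1.46 Å and C2-S9 at 2.36 Å and O8-H8 at 1.15 Å at the transition state. For scale, the separate reactants have O8-H8 measuring 0.97 Å at the reactant end of the path, and the product has C7-H8 measuring 1.09 Å at the product end of the path and C2-S9 measuring 1.84 Å. The crossing of the saddle is a motion with a single imaginary frequency of 795i cm-1. Of the stretching of the three forming and breaking bonds in the imaginary mode, C7-H8 makes up 55%. Of the stretching of the three forming and breaking bonds in the imaginary mode, O8-H8 makes up 43%.

By bond order is meant the Wiberg bond order in the IAO basis, by charge the IAO charge, at B3LYP-D3(BJ)/def2-SVP. How far has each bond come? The bond order of C7-H8 at the transition state, 0.36, and that of C2-S9, 0.39, are about the same, and the bond that breaks is O8-H8 with a bond order of 0.52 at the transition state. C7-H8 has covered 37% of the way to its product bond order, and O8-H8 has covered 38% of the way to its product bond order. C2-S9 has covered 46% of the way to its product bond order. Along the path O8-H8 and C7-H8 change together. The three forming and breaking bonds have made 40% of their change in bond order on average at the transition state, and this is a central transition state. The path has a single stage, with a synchronicity of 0.93 at the transition state.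

Now the electrons. Partner B has given up 0.16 e of charge at the transition state, and partner A has taken up 0.16 e of charge at the transition state. The two atoms to watch are S9 and C7. S9 has 0.32 e on S9 at the reactant end of the path and 0.61 e on S9 at the transition state. C7 has -0.25 e on C7 at the reactant end of the path and -0.36 e on C7 at the transition state.

The setting, unless another is named: free energy (harmonic, 1 atm), ωB97M-V/def2-TZVP//B3LYP-D3(BJ)/def2-SVP, the gas phase; a barrier is measured from the separated molecules. What does it cost to bend each partner into shape? The electronic distortion energy of partner B at B3LYP-D3(BJ)/def2-SVP in the gas phase, 17.6 kcal/mol, is smaller than that of partner A, 20.7 kcal/mol. Set against that, the calculation finds an electronic interaction energy of -34.1 kcal/mol between the two distorted partners at the transition state at B3LYP-D3(BJ)/def2-SVP in the gas phase.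

How high is the barrier, then? The calculation gives a barrier of 22.2 kcal/mol in free energy (harmonic, 1 atm) above the separated molecules at ωB97M-V/def2-TZVP//B3LYP-D3(BJ)/def2-SVP in the gas phase. Where does the step end? It closes with a reaction energy in free energy (harmonic, 1 atm) between the separate, relaxed molecules of the two sides at ωB97M-V/def2-TZVP//B3LYP-D3(BJ)/def2-SVP in the gas phase that comes to -15.4 kcal/mol.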